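Let us read the board before anything else. We have two dienes, `[CH2:8]=[CH:2]/[CH:5]=[CH:7]/C` and `[CH2:8]=[CH:2]/[CH:5]=[CH:7]/F`, and each meets the same quinone, `O=C1[CH:6]=[CH:1]C(=O)C(Cl)=C1`. Along the diene chain the carbons run C8, C2, C5, C7: C8 is the bare methylene end, and C7 is the end that carries the group. The quinone reacts at its unsubstituted double bond, C1-C6, and both of these carbons stand next to a carbonyl carbon. The chlorine stands on the ring's other double bond, on neither C1 nor C6 directly. Two bonds form, C8-C1 and C7-C6, and the reacting atoms make a ring of six atoms, endo. C2-C5 rises to a double bond, while C8-C2, C5-C7 and C1-C6 each drop to a single bond.

One thing differs between the members: the group on C7, methyl in one and fluoro in the other. That group sits directly on an atom that gains a bond.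

What should it do? The forecaster reasoned that the methyl group would act as a plain donor and would help both forming bonds. The forecaster thought that the fluoro group would be two-faced: its lone pairs should donate into the diene, while its inductive pull should make the diene poorer at passing charge to the quinone. It also expected C7 to be less nucleophilic at the very atom that must bond to C6. It judged that these effects would roughly cancel and that the fluoro diene would stay close to a bare one. The forecaster expected the methyl member to have the lower barrier, and it guessed a size for the gap.

Unless something else is named, an energy here is an electronic energy at ωB97M-V/def2-TZVP on geometries from B3LYP-D3(BJ)/def2-SVP in the gas phase, and a barrier is counted from the separated molecules. The blind forecast that the methyl member would have the lower barrier holds: the barrier in electronic energy above the separated molecules at ωB97M-V/def2-TZVP//B3LYP-D3(BJ)/def2-SVP in the gas phase for the fluoro member, 13.5 kcal/mol, is higher than that for the methyl member, 10.8 kcal/mol. On the size of the gap, the blind forecast of 2.0 kcal/mol for the gap by which the methyl member would lie below the other, both barriers taken in electronic energy above the separated molecules at ωB97M-V/def2-TZVP//B3LYP-D3(BJ)/def2-SVP in the gas phase, came out 0.7 kcal/mol too small, which counts as a hit. In the calculation, the barrier in electronic energy above the separated molecules at ωB97M-V/def2-TZVP//B3LYP-D3(BJ)/def2-SVP in the gas phase of the fluoro member lies 2.7 kcal/mol above that of the methyl member.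

Now we go to the two transition states and take the forming bonds one at a time. Bond orders are Wiberg bond orders in the IAO basis, at B3LYP-D3(BJ)/def2-SVP. The group sits on C7, and the bond at that atom is C7-C6. We also want the mean over both forming bonds. The two members are about the same in the mean share of their change in bond order that the two forming bonds have made and the share of its change in bond order that C7-C6 has made, all at the transition state.

That leaves C8-C1, at the methylene end of the diene. The share of its change in bond order that C8-C1 has made at the transition state of the methyl member, 43%, is larger than that at the transition state of the fluoro member, 37%.

How evenly do the two forming bonds change in each member? The synchronicity at the transition state of the fluoro member, 0.92, is larger than that at the transition state of the methyl member, 0.84. And where on the path do the two saddle points stand? The transition state is early in both members.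

Next we look at the end of the step, the product with its new ring, where C7 still carries its group. The reaction energy in electronic energy between the separate, relaxed molecules of the two sides at ωB97M-V/def2-TZVP//B3LYP-D3(BJ)/def2-SVP in the gas phase for the fluoro member, -45.7 kcal/mol, is lower than that for the methyl member, -42.3 kcal/mol.

Last on the board comes the pair of barriers from the method that gave the geometries. The barrier in electronic energy above the separated molecules at B3LYP-D3(BJ)/def2-SVP in the gas phase for the methyl member, 3.9 kcal/mol, is lower than that for the fluoro member, 6.6 kcal/mol.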